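What barrier does this step have, and what margin do I keep for a further reaction of its class?

Let us read the structures patiently, atom by atom, and take the step as drawn, with labels on the reacting atoms: `C[CH:1]=[C:8]=O.COC(=O)OC[CH:4]=[O:7]>>COC(=O)OC[C@@H:4]1[C@@H:1](C)[C:8](=O)[O:7]1`.

The step drawn here, read from left to right, is a [2+2] cycloaddition of a ketene with a carbonyl compound to a beta-lactone.

Start with the groups at the reacting atoms of the ketene. A methyl group sits on C1, and C1 also carries one hydrogen. C1 is joined by a double bond to C8, and C8 holds a second double bond, to an oxygen that bears no label. C8 is bonded to those two atoms and to nothing else.

The partner is an aldehyde. Its carbon, C4, carries one hydrogen and a methylene group, and its oxygen, O7, is bonded to C4 alone, by a double bond. The methylene group is attached through an oxygen to a carbonyl carbon that bears a methoxy group, which makes the substituent on C4 a methyl carbonate joined by way of that methylene. None of the atoms of the carbonate group carries a label. Both molecules are neutral as drawn, and neither has a ring.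

Four bonds change. C1-C4 forms, between the methyl-bearing carbon of the ketene and the aldehyde carbon. C8-O7 forms, between the ketene carbon that holds the unlabelled oxygen and the aldehyde oxygen. In the same step, C1-C8 drops to a single bond, and C4-O7 drops to a single bond.

What is new in the product is a four-membered ring, the beta-lactone. In it, C8 holds its carbonyl oxygen and now bears O7 as well. C1 bears the methyl group, its hydrogen, C8 and C4. C4 bears its hydrogen, the methylene group with the carbonate, C1 and O7. Both C1 and C4 are drawn with a defined configuration.

Counted from the separated molecules; in this class two molecules meet at the saddle point; all at B3LYP-D3(BJ)/def2-SVP, geometries and harmonic frequencies too, as ideal gases at 298.15 K and 1 atm each.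

A Gibbs free energy of activation adds to the electronic barrier the changes in zero-point energy, thermal enthalpy and, times minus the temperature, entropy.

In electronic energy 17.8 kcal/mol, in free energy 31.7 kcal/mol: this reaction's correction comes to +13.9 kcal/mol.

Two molecules become one unit at the saddle point, so free motion turns into vibration: the entropy term alone comes to +13.0 kcal/mol.

Four in five of 380 counted reactions of the class show a correction from +13.6 kcal/mol to +15.1 kcal/mol, median +14.2 kcal/mol; here it lies inside that range.

Adding 14.2 kcal/mol to the electronic barrier of each of these reactions gave the one in free energy to within 0.9 kcal/mol in at least four cases in five: the margin to keep.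

For this reaction the sum is 32.0 kcal/mol, the computed barrier 31.7 kcal/mol: a gap of 0.3 kcal/mol, inside the margin.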